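`[CH2:4](N(S(=O)(=O)c1ccccc1)c1cc(ccc1OC)Cl)[C:7]([N:2]([CH:3]1[CH2:6]CCCC1)[CH:1]1CCCCC1)=[O:5]`

The part that moves is C7-N2, the bond from the carbonyl carbon to the nitrogen that carries two cyclohexyl rings. Here is the whole molecule: `[CH2:4](N(S(=O)(=O)c1ccccc1)c1cc(ccc1OC)Cl)[C:7]([N:2]([CH:3]1[CH2:6]CCCC1)[CH:1]1CCCCC1)=[O:5]`. From C7 the chain runs through C4 to a sulfonamide nitrogen bearing a phenylsulfonyl group and an aromatic ring with chlorine and methoxy on it.

The step is a turn around the carbon-nitrogen bond of a tertiary amide. The side of O5 is held by C1 in the starting form and by C3 in the final form. The drawing makes C1 and C3 equivalent: the two ends differ only in how the rest is folded. The energies and geometries rest on OrbMol v2, which is a neural network potential.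

The forecaster read C7-N2 as an amide bond whose partial double-bond character had to be broken, with the nitrogen lone pair turned away from the carbonyl pi system. At the saddle point the nitrogen was pictured pyramidalising and the bond stretching to something like a single length. Taking an ordinary dialkyl amide as the yardstick, the forecaster reasoned that the rings, branched at C1 and C3, pressed on each other, on O5 and on C4 in the planar minimum, so that twisting would release strain and bring the barrier down. The sulfonamide nitrogen on C4 was judged to make the carbonyl slightly more demanding of donation, a small opposing effect. Contacts between the sulfonyl and aryl groups and the rings were thought likely to be disturbed on rotation, adding a little, and the forecaster settled just under the ordinary amide figure. As the two nitrogen substituents were chemically identical, the end state was taken for a near copy of the start, with mismatched ring orientations and the flexible side chain leaving a small positive difference.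

Gas-phase electronic energy is meant, counted from the first minimum. The calculation found a climb of 15.2 kcal/mol to the saddle point. The barrier belongs to a single initial conformer. For the barrier the guess was 15.0 kcal/mol, 0.2 kcal/mol too low. The same profile holds a return barrier of 14.2 kcal/mol. Counted from the start, the final form is 1.0 kcal/mol higher. For the end minus the start the guess was 0.5 kcal/mol, 0.5 kcal/mol too low.

Now the geometry. C7-N2 passes from 1.36 Å through 1.43 Å at the top of the barrier to 1.37 Å. For the axis at the transition state the guess came to 1.46 Å, 0.03 Å too long. The torsion angle O5-C7-N2-C3 is about 175° in the starting form, 79° at the top of the barrier and about 5° in the final form. The torsion angle O5-C7-N2-C1 is about -10° in the starting form, -66° at the top of the barrier and about -160° in the final form. At the top of the barrier C1 and C3 straddle the carbonyl plane and lean toward O5. The total of the bond angles around N2 reads about 350° at the top of the barrier, against 360° in the starting form and 358° in the final form. Only one of the two ways over the top was computed. C7-O5 moves from 1.22 Å in the starting form to 1.20 Å at the top of the barrier and to 1.22 Å in the final form. C7-C4 passes from 1.52 Å through 1.51 Å at the top of the barrier to 1.53 Å. The group joined through N2-C3 turns as well: at the top of the barrier the torsion angle C7-N2-C3-C6 comes to 131°; it is about 95° in the starting form and about 140° in the final form. The potential was fitted to ωB97M-V in def2-TZVPD.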